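Let us begin with what our forecaster had on the board: the structures, the two bonds that change, the level, the medium and the question, and no number from the calculation. We write the step up: `[Br:9][CH2:8]CCC[N:3](CC(=O)Nc1cc2oc(=O)cc(c2cc1)C)C1CC1>>c12c(ccc(c1)NC(=O)C[N+:3]1(CCC[CH2:8]1)C1CC1)c(C)cc(o2)=O.[Br-:9]`. This is a cyclisation in which an amine expels bromide from its own chain. On the left, N3 bears a cyclopropyl group, a methylene next to the amide carbonyl, and a four-carbon chain with Br9 on its terminal C8. N3-C8 forms and C8-Br9 breaks. On the right, N3 bears a formal positive charge. The product holds a five-membered ring, and bromide stands beside it as an anion.

The forecaster reasoned that two neutral groups would become a cation and an anion. The forecaster argued that in the gas phase the separating charges would have to be paid for by attraction and polarization within the molecule. The forecaster thought that the amide carbonyl and the cyclopropyl group would reduce the donating power of the nitrogen a little and raise the barrier. The coumarin system and the amide group should help to accommodate the developing charge, and bromide should be a good leaving group on an unhindered primary carbon. The forecaster expected the carbon-bromine bond to be strongly stretched at the transition state. The forecaster reasoned that strong participation of the nitrogen would be needed before bromide could leave in the gas phase. The forecaster concluded with a figure for the barrier and a length for each changing bond at the transition state.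

Now we turn to the calculation. The source of both geometries and energies is a neural network potential, OrbMol v2. For what follows, counting starts at the path's first minimum, with gas-phase electronic energy. How high is the climb? It comes out as a 30.2 kcal/mol barrier. The blind forecast of 23.0 kcal/mol for the barrier lay 7.2 kcal/mol too low. The step as a whole comes with a reaction energy that comes to -1.6 kcal/mol between the minima at either end, the products lying together as an ion pair. The path began from a single starting conformer.

Let us look at the saddle point itself. GFN2-xTB provided the bond orders, of Wiberg's kind. The optimised structure shows a bond order of 0.33 for N3-C8 in the transition structure, beside a bond order of 0.53 for C8-Br9.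

Now the lengths, beginning with the bond to bromine. The reactant has a C8-Br9 separation of 1.95 Å at the start of the path. The transition state has C8-Br9 measuring 2.52 Å at the saddle point. The guess of 2.60 Å for C8-Br9 turned out 0.08 Å too long.

We turn to the new bond at nitrogen. The product has N3-C8 of length 1.53 Å at the end of the path. In the calculation, the transition state has N3-C8 measuring 2.04 Å at the saddle. The guess of 2.05 Å for N3-C8 came out 0.01 Å too long. The potential was trained to match ωB97M-V in def2-TZVPD.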